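`C[C:2]#[N+:9][O-:7].COB(OC)[C:8]#[CH:4]>>COB(OC)[c:8]1[c:2](C)[n:9][o:7][cH:4]1`

`C[C:2]#[N+:9][O-:7].COC[C:8]#[CH:4]>>COC[c:8]1[c:2](C)[n:9][o:7][cH:4]1`

The pair shown is made of two reactions of a single class: each time, from left to right as drawn, a 1,3-dipolar cycloaddition of a nitrile oxide to an alkyne.

The single change between the two reactions lies in the group on C8: the dimethoxyboryl member carries there a boron atom bearing two methoxy groups, the methoxymethyl member a methylene carbon bearing one methoxy group. On the left-hand side of each reaction stand two separate molecules. One is the nitrile oxide, with a methyl group on C2, C2 triply bonded to N9, and the positively charged N9 bonded to the negatively charged O7. The other is the alkyne, with a triple bond between C8 and C4 and a hydrogen on C4. The right-hand side of each reaction holds one neutral molecule, with a five-membered ring of C8, C2, N9, O7 and C4. Two bonds stand there that the left-hand side lacks: the new bonds C2-C8 and O7-C4. The triple bonds C2-N9 and C8-C4 are gone, and each of these atom pairs is linked by a ring bond on the right-hand side. The formal charges on N9 and O7 are gone as well. In both members the changed group stands directly on C8, an atom whose bonds change: on the left-hand side on a carbon of the triple bond, on the right-hand side on a ring carbon between C2 and C4.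

One definition serves both members: right-hand side less left-hand side, taken between the separate, relaxed molecules of the two sides; reactants and products keep their gas-phase structures, and the solvent model is applied to these in a single-point calculation; lower means more negative or less positive, and a lower member is named only where the two differ by more than 1.0 kcal/mol; only the medium changes; the reaction energies stay electronic and at B3LYP-D3(BJ)/def2-SVP. The dimethoxyboryl member's reaction energy in the gas phase amounts to -78.2 kcal/mol, the methoxymethyl member's to -82.2 kcal/mol; the two differ by 4.0 kcal/mol, with the methoxymethyl member the lower. Taken in a conductor-like polarizable continuum model of toluene, the reaction energy is -76.5 kcal/mol in the dimethoxyboryl member's case and -80.7 kcal/mol in the methoxymethyl member's, so that the methoxymethyl member lies 4.2 kcal/mol lower. Run the methoxymethyl member's reaction forwards and the dimethoxyboryl member's backwards, on paper: the energy of that exchange is the methoxymethyl member's reaction energy less the dimethoxyboryl member's. On going from the gas phase to the conductor-like model of toluene the reaction energy of the dimethoxyboryl member shifts by +1.7 kcal/mol, the one of the methoxymethyl member by +1.5 kcal/mol; the difference reads -4.0 kcal/mol in the gas phase and -4.2 kcal/mol in the conductor-like model of toluene and so changes by 0.2 kcal/mol. For 245 counted pairs from 172 reactions of the class, a pair's difference changes by a median of 0.2 kcal/mol, against 1.2 kcal/mol for a reaction energy alone, both as sizes; in eight pairs out of ten the change is 0.4 kcal/mol or less; 156 pairs can be ranked in the gas phase, and in the conductor-like model of toluene the ranking is unchanged in 147, reversed in none and lost, as too close, in 9; this pair is one of the pairs counted for the class. If a pair is a new one of this class, the difference in the conductor-like model of toluene can be put equal to the one in the gas phase, a rule that is off by 0.4 kcal/mol or less eight times out of ten; in 147 of the 156 ranked pairs the lower member stays the same; a difference changes by 0.2 kcal/mol in the median, a reaction energy on its own shifts by 1.2 kcal/mol: at least twice as much; the 0.4 kcal/mol reflects how the differences scatter, not how accurate the continuum model is. This pair: a change of 0.2 kcal/mol in the difference, within the 0.4 kcal/mol that covers eight pairs in ten; and the methoxymethyl member keeps the lower reaction energy from the gas phase to the conductor-like model of toluene.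

How often such an estimate holds was counted on some computed cases of the class; for further cases it may hold less often.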